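Bonds to make and break in `COC(=O)C[C:3]1=[CH:4][C@H:8](C)[S:6](=O)(=O)[CH2:7]1>>COC(=O)C[C:3](/[CH:4]=[CH:8]\C)=[CH2:7].O=[S:6]=O`: C8-S6 and C7-S6 break, C8-C4 rises to a double bond, C3-C7 rises to a double bond, and C4-C3 drops to a single bond. The step drawn here, read from left to right, is a cheletropic loss of sulfur dioxide from a 3-sulfolene to a diene.

The reactant is a five-membered ring of four carbon atoms and one sulfur atom, running C3, C4, C8, S6, C7 and back to C3. S6 is the sulfone centre: it bears two oxygens, each drawn double-bonded, and its two ring neighbours are C8 and C7. C3 and C4 are joined by the one carbon-carbon double bond of the ring. C3 bears a side chain outside the ring, a methylene group joined to a methyl ester. C4 bears one hydrogen. C8 is the stereocentre of the ring, drawn with a defined configuration; it bears a methyl group and a hydrogen. C7 is a plain ring methylene, with two hydrogens and no other substituent. The two carbons bonded to sulfur thus differ as drawn: C8 has the methyl group, C7 has none. The ester group stands one methylene away from C3, and none of its atoms appears among the bonds that change.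

S6 leaves with its two oxygens as sulfur dioxide, `O=S=O`. What is new in the other product, `[CH2:7]=[C:3](/[CH:4]=[CH:8]\C)CC(=O)OC`, is an open chain with two carbon-carbon double bonds: C7 is now a terminal methylene, and C8 is an alkene carbon with its methyl group and hydrogen, in a double bond drawn cis, C3 and the methyl group on the same side. The stereocentre at C8 is gone.

The geometries come from B3LYP-D3(BJ)/def2-SVP; the barriers, electronic energies in the gas phase, count from the reactant at its lowest located minimum. At B3LYP/def2-SVP this step's barrier is 23.8 kcal/mol, at B3LYP-D3(BJ)/def2-SVP 21.5 kcal/mol: a move by -2.3 kcal/mol. For that change the class's median is 0.0 kcal/mol over 477 steps computed alike; eight of ten lie between -1.0 kcal/mol and +1.1 kcal/mol; this step lies under the lower end of that span. The class's median move, 0.0 kcal/mol, is small: what counts on a next step of this class computed alike is the allowance: the barrier at B3LYP/def2-SVP with the median added came within 1.1 kcal/mol of the barrier at B3LYP-D3(BJ)/def2-SVP in eight of ten or more of these steps. For this step the sum is 23.8 kcal/mol and the barrier at B3LYP-D3(BJ)/def2-SVP 21.5 kcal/mol: 2.3 kcal/mol apart, outside the allowance. With the geometries unchanged, a better level, ωB97M-V/def2-TZVP, gives this step a barrier of 37.8 kcal/mol.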